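The question: how high is the barrier to opening the four-membered ring of `N#C[C@@H:2]1[C:4](=O)[CH:3]=[C:8]1C1CC1`, and how far does that barrier differ from one level of theory to another?

In the ring as drawn, C2 carries the cyano group and a hydrogen, C4 is the carbonyl carbon bonded to C2, C3 carries a hydrogen, and C8, bonded to both C2 and C3, carries the cyclopropyl group. The reaction under discussion is `N#C[C@@H:2]1[C:4](=O)[CH:3]=[C:8]1C1CC1>>N#C/[CH:2]=[C:8](\C1CC1)[CH:3]=[C:4]=O`. Between the two sides, C4-C2 breaks, C8-C2 rises to a double bond, C3-C8 drops to a single bond and C4-C3 rises to a double bond. In the product the four-membered ring is open, and the cyano group and the cyclopropyl group stand at the two ends of the double bond between C2 and C8. The step drawn here, read from left to right, is an electrocyclic ring opening of a cyclobutenone to a vinylketene.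

The saddle point and the minima on both sides were optimised at B3LYP-D3(BJ)/def2-SVP in the gas phase, and each other level is a single point on those geometries. What barrier does the geometry's own level give? What do the other levels give for this saddle point? Which reaction energy goes with each level? How far does each single point stand from the geometry's own level?

What follows is electronic energy at B3LYP-D3(BJ)/def2-SVP in the gas phase wherever nothing else is named, with each barrier counted from the reactant at its lowest located minimum. The starting value for this answer is a barrier in electronic energy above the reactant at its lowest located minimum at B3LYP-D3(BJ)/def2-SVP in the gas phase that comes to 16.7 kcal/mol. One single point brings a barrier in electronic energy above the reactant at its lowest located minimum at B3LYP/def2-SVP//B3LYP-D3(BJ)/def2-SVP in the gas phase that comes to 17.3 kcal/mol. Another brings a barrier in electronic energy above the reactant at its lowest located minimum at M06-2X/def2-TZVP//B3LYP-D3(BJ)/def2-SVP in the gas phase that comes to 19.5 kcal/mol. A further one brings a barrier in electronic energy above the reactant at its lowest located minimum at ωB97M-V/def2-TZVP//B3LYP-D3(BJ)/def2-SVP in the gas phase that comes to 20.4 kcal/mol.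

Now the two sides of the step, from the ring to the open chain. The calculation places a -7.6 kcal/mol reaction energy in electronic energy between the separate, relaxed molecules of the two sides at B3LYP-D3(BJ)/def2-SVP in the gas phase between them. Beside it stands a -6.2 kcal/mol reaction energy in electronic energy between the separate, relaxed molecules of the two sides at B3LYP/def2-SVP//B3LYP-D3(BJ)/def2-SVP in the gas phase. The next single point brings a -7.4 kcal/mol reaction energy in electronic energy between the separate, relaxed molecules of the two sides at M06-2X/def2-TZVP//B3LYP-D3(BJ)/def2-SVP in the gas phase. The remaining one brings a -4.9 kcal/mol reaction energy in electronic energy between the separate, relaxed molecules of the two sides at ωB97M-V/def2-TZVP//B3LYP-D3(BJ)/def2-SVP in the gas phase.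

That leaves the shifts of the barrier, taken in the same order of levels. Set against B3LYP-D3(BJ)/def2-SVP, B3LYP/def2-SVP//B3LYP-D3(BJ)/def2-SVP moves the barrier, counted from the reactant at its lowest located minimum, by 0.6 kcal/mol, which counts as about the same, both in electronic energy in the gas phase. Next, set against B3LYP-D3(BJ)/def2-SVP, M06-2X/def2-TZVP//B3LYP-D3(BJ)/def2-SVP raises the barrier, counted from the reactant at its lowest located minimum, by 2.8 kcal/mol, both in electronic energy in the gas phase. And for the remaining single point, set against B3LYP-D3(BJ)/def2-SVP, ωB97M-V/def2-TZVP//B3LYP-D3(BJ)/def2-SVP raises the barrier, counted from the reactant at its lowest located minimum, by 3.7 kcal/mol, both in electronic energy in the gas phase.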